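Notes to self, this step as drawn: `C/[N+:3]([CH2-:6])=[CH:4]/[C:7](C)=O.N#CC[CH:1]=[CH2:8]>>C[N:3]1[CH2:6][C@H:1](CC#N)[CH2:8][C@@H:4]1[C:7](C)=O`. The forecaster thought that the acetyl group on C4 would spread out the charge of the molecule that carries it and leave that molecule fairly unreactive.

As drawn, from left to right, this step is a 1,3-dipolar cycloaddition of an azomethine ylide to an alkene. Partner A is `[CH2-:6]/[N+:3](C)=[CH:4]\[C:7](C)=O`, which bears N3, C4, C6 and C7, and partner B is `[CH2:8]=[CH:1]CC#N`, which bears C1 and C8.

Reading the drawing: N3 sits between C4 and C6, and it also carries a methyl group. C4 holds the acetyl group through C7, while C6 is a bare methylene end. In partner B, C8 is the terminal carbon of the double bond and C1 is the internal one, and C1 carries the cyanomethyl group. C4-C8 and C6-C1 are the new bonds. The product as drawn has a five-membered ring containing one nitrogen.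

The cyano group stands one methylene away from the double bond. The forecaster reasoned that this group could not conjugate with the alkene. It concluded that neither partner would bring strong donor or acceptor character to the step. It expected a barrier clearly above that of an electron-poor alkene.

C6 was expected to be the richer in electrons of the two ends of partner A, yet it would have to attack the substituted carbon C1. C4 would be the weaker nucleophile, but it would bond to the open terminal carbon C8. The forecaster reasoned that C8 would be easier to reach and that its orbital coefficient would be the larger. It expected C4-C8 to be the shorter partial bond and C6-C1 the longer one. From those partial bonds and a product of normal single bonds, the forecaster concluded that the transition state would be central.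

Now the climb. Unless something else is named, an energy here is an enthalpy at ωB97M-V/def2-TZVP on geometries from B3LYP-D3(BJ)/def2-SVP in the gas phase, and a barrier is counted from the complex of the two partners. In the calculation, with the saddle point and the minima on both sides kept as optimised at B3LYP-D3(BJ)/def2-SVP, the barrier in enthalpy above the complex of the two partners in the gas phase comes to 6.8 kcal/mol at B3LYP-D3(BJ)/def2-SVP, 6.2 kcal/mol at B3LYP-D3(BJ)/6-31G(d), 9.3 kcal/mol at M06-2X/def2-TZVP, 6.2 kcal/mol at PBE0-D3(BJ)/def2-TZVP and 9.0 kcal/mol at ωB97M-V/def2-TZVP. The blind forecast of 18.0 kcal/mol for the barrier in enthalpy above the complex of the two partners at ωB97M-V/def2-TZVP//B3LYP-D3(BJ)/def2-SVP in the gas phase lies 9.0 kcal/mol over the calculated value.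

How is the path built? The path has a single stage. The step as a whole comes with a -48.6 kcal/mol reaction energy in enthalpy between the minima at the two ends of the path at ωB97M-V/def2-TZVP//B3LYP-D3(BJ)/def2-SVP in the gas phase.

Next, the frontier orbitals. Partner A has the HOMO of partner A at -5.2 eV at B3LYP-D3(BJ)/def2-SVP and the LUMO of partner A at -1.3 eV at B3LYP-D3(BJ)/def2-SVP. Partner B has the HOMO of partner B at -7.9 eV at B3LYP-D3(BJ)/def2-SVP and the LUMO of partner B at -0.5 eV at B3LYP-D3(BJ)/def2-SVP. The gap from the HOMO of partner A to the LUMO of partner B at B3LYP-D3(BJ)/def2-SVP, 4.7 eV, is smaller than the gap from the HOMO of partner B to the LUMO of partner A at B3LYP-D3(BJ)/def2-SVP, 6.6 eV.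

Then the charge flow between the two molecules. The charges are IAO charges and the bond orders are of Wiberg's kind, in the IAO basis, at B3LYP-D3(BJ)/def2-SVP. Across the pair, partner A has given up 0.09 e of charge at the transition state, and partner B has taken up 0.09 e of charge at the transition state.

On to the geometry of the saddle point, starting on the acetyl side. The optimised structure has C4-C8 measuring 2.47 Å at the transition state, against C4-C8 measuring 1.54 Å at the product end of the path. The blind forecast of 2.20 Å for C4-C8 at the transition state is 0.27 Å shorter than the calculated value.

On the methylene side the structure has C6-C1 measuring 2.26 Å, against C6-C1 measuring 1.56 Å at the product end of the path. The blind forecast of 2.35 Å for C6-C1 at the transition state is 0.09 Å longer than the calculated value and counts as a hit. Side by side, C6-C1 at the transition state, 2.26 Å, is shorter than C4-C8, 2.47 Å. The blind forecast that C4-C8 would be the shorter partial bond does not hold.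

Bond orders come next, for the same structure. The two new contacts carry a C4-C8 bond order of 0.25 at the transition state and a C6-C1 bond order of 0.34. The bonds of the old skeleton show a C8-C1 bond order of 1.59, a C4-C7 bond order of 1.15 and a C6-N3 bond order of 1.35. As for progress, C4-C8 stands at 24% of its change in bond order, and C6-C1 stands at 34% of its change in bond order. On average the two forming bonds stand at 29% of their change in bond order.

Last item: where the saddle point sits along the path. The blind forecast that the transition state would be central does not hold: this is an early transition state.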